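The bonds to be made and broken are named by the atom labels of the reaction as drawn, `CC/[CH:5]=[N+:1](/C)[O-:9].NC(=O)[CH:6]=[CH2:8]>>CC[C@H:5]1[N:1](C)[O:9][CH2:8][C@@H:6]1C(N)=O`. The step drawn here, read from left to right, is a 1,3-dipolar cycloaddition of a nitrone to an alkene. On the left stands the nitrone: C5 carries one hydrogen and an ethyl group and is joined by a double bond to N1, which carries a methyl group and O9. N1 bears a formal positive charge and O9 a formal negative charge. The alkene beside it has two different ends: C6 carries one hydrogen and a carbamoyl group, and C8 is a methylene end. On the right stands one neutral molecule, with no formal charge on any atom. Two bonds form: C5-C6 joins the ethyl-bearing carbon of the nitrone to the carbamoyl-bearing carbon of the alkene, and O9-C8 joins the nitrone oxygen to the methylene end. No bond breaks outright; each reactant gives up its double bond instead, as C5-N1 drops to a single bond and C6-C8 drops to a single bond. The product is a saturated ring of five atoms, running N1, O9, C8, C6, C5 and back to N1. C5 and C6 are stereocentres in this ring, both drawn with a defined configuration. Reaction energies are differences between the separate, relaxed molecules of the two sides; the energies are electronic, in the gas phase; both levels are run on one set of geometries, from B3LYP-D3(BJ)/def2-SVP. From B3LYP-D3(BJ)/def2-SVP to B3LYP-D3(BJ)/def2-TZVP this step's reaction energy goes from -29.1 kcal/mol to -21.3 kcal/mol: a shift of +7.8 kcal/mol. In this class, with 482 steps counted, the same change of level shifts the reaction energy by +7.3 kcal/mol in the median, by +6.2 kcal/mol to +8.4 kcal/mol in eight of ten; among those counted, this step lies inside that span. For a further step of this class, the reaction energy at B3LYP-D3(BJ)/def2-TZVP is estimated as the one at B3LYP-D3(BJ)/def2-SVP plus 7.3 kcal/mol, give or take 1.1 kcal/mol (how far that span reaches from its median); the margin tells how well the one level can stand in for the other in this class, not how accurate either is. Worked on this step, -29.1 kcal/mol plus 7.3 kcal/mol makes -21.8 kcal/mol; the value computed at B3LYP-D3(BJ)/def2-TZVP is -21.3 kcal/mol, 0.5 kcal/mol away, inside the margin. With the geometries unchanged, a better level, ωB97M-V/def2-TZVP, gives this step a reaction energy of -32.2 kcal/mol.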